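Student: Which bonds change in `[H]/[N:2]=[C:4](/C)C=C.C[CH2:7][CH3:6]>>C[CH:7]=[CH2:6].C=C[CH:4](C)[NH2:2]`, and what does the calculation give for its barrier?

Tutor: The bonds to be made are H7-C4 and H6-N2, and the bonds to be broken are C7-H7 and C6-H6. The class of this step gathers steps that start from two molecules, drawn from a public data set and recomputed alike, in each of which, as here, a carbon-hydrogen bond forms, a hydrogen-nitrogen bond forms, two carbon-hydrogen bonds break, a carbon-carbon single bond becomes a double bond and a carbon-nitrogen double bond becomes a single bond. Membership goes by the changing bonds and by which of them share an atom, not by what else the molecules bear; the largest member has 9 non-hydrogen atoms.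

Now take the two molecules one at a time. One is an imine: N2 carries a single hydrogen and is joined by a double bond to C4, and C4 carries a methyl group and a vinyl group. The other is propane, in which C7 is the central carbon, bearing a methyl group, H7 and a second hydrogen, and C6 is an end carbon bearing H6 and two further hydrogens. C7 and C6 are neighbours, and the two hydrogens that react arrive at opposite ends of the carbon-nitrogen double bond. At the saddle point the reacting atoms form a ring of six atoms: C7, H7, C4, N2, H6 and C6. C7-C6 rises to a double bond in the product propene. C4-N2 drops to a single bond in the product amine, where C4 now bears the former H7 and N2 bears the former H6 beside its original hydrogen.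

Counted from the separated molecules: electronic energies, gas phase, geometries from B3LYP-D3(BJ)/def2-SVP throughout. This step's barrier is 51.4 kcal/mol at M06-2X/def2-TZVP and 53.4 kcal/mol at ωB97M-V/def2-TZVP: it moves by +2.0 kcal/mol. Eight of ten of the 54 steps of its class computed alike show a move between +0.3 kcal/mol and +1.8 kcal/mol, with a median of +1.1 kcal/mol: this step lies over the upper end of that span. The barrier at ωB97M-V/def2-TZVP of a next step computed alike is estimated by its barrier at M06-2X/def2-TZVP with the class's median added, give or take 0.8 kcal/mol: the sum lay that near in eight of ten or more of the steps counted. If nothing is added, this step's barrier at M06-2X/def2-TZVP is 2.0 kcal/mol off the one at ωB97M-V/def2-TZVP; with the median added the sum reads 52.5 kcal/mol and misses by 0.9 kcal/mol: outside the allowance. The 54 steps counted include this step.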